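`C=[C:1]=[N:8]/[CH:2]=[CH:9]/C`

Start with the chain as drawn. A methylene end stands on C1, a methyl group stands on C9, and C2 carries the group that varies: hydrogen in the hydrogen member `C=[C:1]=[N:8]/[CH:2]=[CH:9]/C`, amino in the amino member `C=[C:1]=[N:8]/[C:2](N)=[CH:9]/C`. C2 lies between N8 and C9, so the varied group sits on an atom of the reacting chain, directly next to C9, one of the two atoms that join.

Which bonds must change? C9-C1 forms and closes a ring of C1, N8, C2 and C9, drawn in `C=[C:1]1[N:8]=[CH:2][CH:9]1C` and `C=[C:1]1[N:8]=[C:2](N)[CH:9]1C`. C2-C9 drops to a single bond, C2-N8 rises to a double bond, and N8-C1 drops to a single bond. C2 takes on no new neighbour, yet both of its bonds in the chain change order.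

What should the amino group do? The forecaster reasoned that C1 would be the electrophilic site and that C9 would have to act as the nucleophile. An amino group on C2 should push electron density onto C9 and ease its approach to C1. The forecaster argued that the amino lone pair would also support C2 as the C2-N8 double bond forms. An ordinary alkene in the hydrogen member would have none of this help. The forecaster concluded that the amino member would have the lower barrier and guessed the size of the gap between the two members.

Barriers are counted from the minimum at the reactant end of the path; unless something else is named they are given in electronic energy, in the gas phase, at ωB97M-V/def2-TZVP//B3LYP-D3(BJ)/def2-SVP. The blind forecast that the amino member would have the lower barrier holds: the barrier in electronic energy above the minimum at the reactant end of the path at ωB97M-V/def2-TZVP//B3LYP-D3(BJ)/def2-SVP in the gas phase for the hydrogen member, 36.6 kcal/mol, is higher than that for the amino member, 27.2 kcal/mol. As to the size of the gap, the blind forecast of 3.0 kcal/mol for the gap by which the amino member would lie below the other, both barriers taken in electronic energy above the minimum at the reactant end of the path at ωB97M-V/def2-TZVP//B3LYP-D3(BJ)/def2-SVP in the gas phase, came out 6.4 kcal/mol too small. Side by side, the barrier in electronic energy above the minimum at the reactant end of the path at ωB97M-V/def2-TZVP//B3LYP-D3(BJ)/def2-SVP in the gas phase of the amino member lies 9.4 kcal/mol below that of the hydrogen member.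

Now the transition states, each with its ring of four reacting atoms. Charges are IAO charges and bond orders are Wiberg bond orders in the IAO basis, at B3LYP-D3(BJ)/def2-SVP. The amino group stands next to C9, and the bond to ask about next is C9-C1. How far has it come in each member? The share of its change in bond order that C9-C1 has made at the transition state of the hydrogen member, 48%, and that at the transition state of the amino member, 43%, are about the same. The transition state is central in both members.

Where does each step end? The drawn products keep the methylene end on C1 and now carry C2 double-bonded to N8. The reaction energy in electronic energy between the minima at the two ends of the path at ωB97M-V/def2-TZVP//B3LYP-D3(BJ)/def2-SVP in the gas phase for the hydrogen member, -0.5 kcal/mol, is higher than that for the amino member, -12.6 kcal/mol.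

The new bond joins C9 and C1, and the charges on these two atoms remain to be looked at. The charge on C9 at the transition state of the amino member, -0.24 e, is more negative than that at the transition state of the hydrogen member, -0.17 e. Across the forming bond, the charge on C1 at the transition state of the amino member, 0.20 e, is more positive than that at the transition state of the hydrogen member, 0.17 e.

Does the charge on C9 at the transition state go along with the barrier here?

In this pair the lower barrier in electronic energy above the minimum at the reactant end of the path at ωB97M-V/def2-TZVP//B3LYP-D3(BJ)/def2-SVP in the gas phase goes with the more negative charge on C9 at the transition state.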